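`O=[C:7]=[CH:2]Cl.C[C:3](C)=[C:8]=O`

C2 carries a chlorine atom and a hydrogen and is doubly bonded to C7, the central carbon of the ketene `O=[C:7]=[CH:2]Cl`. C3 carries two methyl groups and is doubly bonded to C8, the central carbon of the ketene `C[C:3](C)=[C:8]=O`. As drawn, from left to right, this step is a [2+2] cycloaddition of two ketenes to a cyclobutane-1,3-dione. C2-C8 and C7-C3 form, while C2-C7 and C3-C8 each drop to a single bond. The product is a four-membered ring with two carbonyl groups across from each other, the chlorine atom on one ring carbon and both methyl groups on the opposite one.

The forecaster reasoned that the two methyl groups would push electron density onto C3. It reasoned that the chlorine on C2 would make C7 a strong electrophile, so C3 should reach toward C7 first. The forecaster pictured C8 then swinging down to meet C2. This pairing should bring the barrier under that of two identical ketenes. The forecaster thought that losing two pi bonds ahead of the second sigma bond would keep the barrier from sinking further. The forecaster judged that trading two weak pi bonds for two sigma bonds should be strongly favourable. The four-membered ring was expected to cost energy, and the balance should still be clearly downhill.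

The level is ωB97M-V/def2-TZVP//B3LYP-D3(BJ)/def2-SVP in the gas phase and the energies are given in electronic energy, unless something else is named; a barrier is counted from the separated molecules. The calculation finds a 23.7 kcal/mol barrier in electronic energy above the separated molecules at ωB97M-V/def2-TZVP//B3LYP-D3(BJ)/def2-SVP in the gas phase. The blind forecast of 23.0 kcal/mol for the barrier in electronic energy above the separated molecules at ωB97M-V/def2-TZVP//B3LYP-D3(BJ)/def2-SVP in the gas phase lies 0.7 kcal/mol under the calculated value and counts as a hit. Zero-point energy leads to a 24.4 kcal/mol barrier in electronic energy with zero-point energy above the separated molecules at ωB97M-V/def2-TZVP//B3LYP-D3(BJ)/def2-SVP in the gas phase. The next kind of energy brings a 23.9 kcal/mol barrier in enthalpy above the separated molecules at ωB97M-V/def2-TZVP//B3LYP-D3(BJ)/def2-SVP in the gas phase. The free energy of activation is the difference in Gibbs free energy between the saddle point and the starting state, the quantity that enters the rate constant in transition-state theory. The harmonic treatment yields a 36.3 kcal/mol barrier in free energy (harmonic, 1 atm) above the separated molecules at ωB97M-V/def2-TZVP//B3LYP-D3(BJ)/def2-SVP in the gas phase. A treatment of the low modes after Grimme brings a 36.9 kcal/mol barrier in free energy (low modes after Grimme, 1 atm) above the separated molecules at ωB97M-V/def2-TZVP//B3LYP-D3(BJ)/def2-SVP in the gas phase. The change of standard state leaves a 34.4 kcal/mol barrier in free energy (harmonic, 1 M) above the separated molecules at ωB97M-V/def2-TZVP//B3LYP-D3(BJ)/def2-SVP in the gas phase and a 35.0 kcal/mol barrier in free energy (low modes after Grimme, 1 M) above the separated molecules at ωB97M-V/def2-TZVP//B3LYP-D3(BJ)/def2-SVP in the gas phase.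

The count also has a second starting point. This starting point gives a 27.6 kcal/mol barrier in electronic energy above the complex of the two partners at ωB97M-V/def2-TZVP//B3LYP-D3(BJ)/def2-SVP in the gas phase. With the low modes after Grimme, the same starting point gives a 29.3 kcal/mol barrier in free energy (low modes after Grimme, 1 atm) above the complex of the two partners at ωB97M-V/def2-TZVP//B3LYP-D3(BJ)/def2-SVP in the gas phase.

For the step as a whole, the calculation arrives at a reaction energy of -34.3 kcal/mol in electronic energy between the separate, relaxed molecules of the two sides at ωB97M-V/def2-TZVP//B3LYP-D3(BJ)/def2-SVP in the gas phase. The blind forecast of -30.0 kcal/mol for the reaction energy in electronic energy between the separate, relaxed molecules of the two sides at ωB97M-V/def2-TZVP//B3LYP-D3(BJ)/def2-SVP in the gas phase lies 4.3 kcal/mol over the calculated value.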